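What bonds have to be made and broken in `Fc1ccc([C:1]#[N+:2][O-:7])cc1.C[C:9]#[C:8]C=O>>C[c:9]1[c:1](-c2ccc(F)cc2)[n:2][o:7][c:8]1C=O`, and how high is its barrier?

Two bonds have to be made, C1-C9 and O7-C8, and two others, C1-N2 and C9-C8, give up order. The step drawn here, read from left to right, is a 1,3-dipolar cycloaddition of a nitrile oxide to an alkyne.

Take the nitrile oxide `[O-:7][N+:2]#[C:1]c1ccc(F)cc1`. Its reacting chain runs through three atoms, C1, N2 and O7. C1 is joined to N2 by a triple bond, N2 carries a formal positive charge, and O7 sits on N2 through a single bond and carries a formal negative charge. C1 has one substituent, a benzene ring with a fluorine in the para position.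

The alkyne `C[C:9]#[C:8]C=O` has its triple bond between C9 and C8. C9 bears a methyl group and C8 bears an aldehyde group, so each alkyne carbon has one substituent and neither carries a hydrogen.

Now pair the ends as the drawing pairs them. C1, the carbon end of the nitrile oxide, meets C9, the alkyne carbon with the methyl group, and C1-C9 forms. O7, the oxygen end, meets C8, the alkyne carbon with the aldehyde group, and O7-C8 forms. C1-N2 drops from a triple bond to a double bond, and C9-C8 drops from a triple bond to a double bond. N2-O7 is drawn as a single bond on both sides. Nothing breaks outright: every pair of atoms bonded in the reactants is still bonded in the product, and the two formal charges are gone.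

At the saddle point the reacting atoms C1, N2, O7, C8 and C9 form a ring of five atoms.

The product `C[c:9]1[c:1](-c2ccc(F)cc2)[n:2][o:7][c:8]1C=O` is an isoxazole, its new ring closed by C1-C9 and O7-C8. C1 now bears the fluorophenyl ring, C9 the methyl group and C8 the aldehyde group.

In this class two molecules meet at the saddle point; level, geometries and harmonic frequencies: B3LYP-D3(BJ)/def2-SVP; ideal gases, 298.15 K, 1 atm each; barriers count from the separated molecules. The Gibbs free energy of activation is the electronic barrier plus the changes in zero-point energy and thermal enthalpy, plus the entropy term, which is minus the temperature times the change in entropy. This reaction's barrier: 10.8 kcal/mol in electronic energy, 24.0 kcal/mol in free energy; the correction is +13.2 kcal/mol. By itself the entropy term is +12.8 kcal/mol: two molecules that moved freely are one unit at the saddle point, and that motion is now vibration. 118 reactions of the class are counted: their median correction is +13.4 kcal/mol, and four of five run from +11.8 kcal/mol to +15.2 kcal/mol; here it lies inside that range. Among these reactions a correction of +13.4 kcal/mol brought the electronic barrier to the one in free energy, within a margin of 1.8 kcal/mol, in at least four cases in five. Here: 10.8 kcal/mol plus 13.4 kcal/mol makes 24.2 kcal/mol, against 24.0 kcal/mol computed: 0.2 kcal/mol apart, inside the margin.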